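Notes to self on this step. Start at the reactant end of the path, with every bond as drawn: `C=[C:4](N)[CH2:1][C-:6]=[NH2+:7]>>C=[C:4](N)[C:6]([NH2:7])=[CH2:1]`.

Read the left side carefully. C6 carries the formal minus charge and is double-bonded to N7, which carries the formal plus charge and two hydrogens. C6 is also joined to C1, a methylene carbon, and C1 is joined to C4. C4 holds an amino group and a double bond to a terminal methylene. Now the right side, which has no formal charges. There C4 is bonded to C6, C1 is a terminal methylene on C6, and N7 is a plain amino group. C1 and N7 each have two hydrogens on both sides, so no hydrogen moves. The unit built on C4 changes its partner, going from C1 to C6, and takes its amino group and methylene with it.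

Bond by bond: C6-C4 forms. C4-C1 breaks. C6-N7 drops to a single bond. C6-C1 rises to a double bond. At the transition state C1, C4 and C6 make a ring of three atoms, and C6-N7 lies outside that ring.

Open questions for this step. How many stages does the path have? Where along it does the transition state lie, and how high is it? Do C6-C4 and C4-C1 change together, or one after the other? And how much energy separates the two ends of the path?

Conventions for everything below: energies are given in electronic energy at B3LYP-D3(BJ)/def2-SVP in the gas phase, unless something else is named, and a barrier is counted from the minimum at the reactant end of the path. Also, charges are IAO charges and bond orders are Wiberg bond orders in the IAO basis.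

The pair to watch on the way is the new bond C6-C4 and the bond C4-C1 that is lost. 25% into the stretch of the path in which the bonds change, the electronic energy at B3LYP-D3(BJ)/def2-SVP in the gas phase stands at 25.1 kcal/mol above the minimum at the reactant end of the path; C6-C4 is 1.97 Å long (bond order 0.22), C4-C1 is 1.60 Å long (0.85).

Now the saddle point itself, with its three-membered ring. The transition state lies at 55% of the stretch of the path in which the bonds change, and judged by how far the bond changes have come, the transition state is central. Its height comes out as a 40.8 kcal/mol barrier in electronic energy above the minimum at the reactant end of the path at B3LYP-D3(BJ)/def2-SVP in the gas phase. Right beside that number stands a 42.7 kcal/mol barrier in electronic energy above the minimum at the reactant end of the path at ωB97M-V/def2-TZVP//B3LYP-D3(BJ)/def2-SVP in the gas phase. On the count of stages, the path has a single stage.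

Back to the pair around C4, and how the two run against each other. C6-C4 is further along than C4-C1 at the transition state. Taking each bond on its own, C6-C4 is half changed at 46% of the stretch of the path in which the bonds change, and C4-C1 is half changed at 58% of that stretch.

Then look on past the top, at the same two bonds around C4. 95% into the stretch of the path in which the bonds change, the electronic energy at B3LYP-D3(BJ)/def2-SVP in the gas phase stands at 8.1 kcal/mol above the minimum at the reactant end of the path; C6-C4 is 1.55 Å long (bond order 0.95), C4-C1 is 2.14 Å long (0.07). The point at 95% of that stretch is not the path's end: its energy stands 41.2 kcal/mol above the minimum at the product end of the path. The step has a -33.1 kcal/mol reaction energy in electronic energy between the minima at the two ends of the path at B3LYP-D3(BJ)/def2-SVP in the gas phase.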